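Question: what does the step `C/[N+:5]([CH2-:3])=[CH:7]/C#N.C[C:8](C#N)=[CH2:4]>>C[N:5]1[CH2:3][C@:8](C)(C#N)[CH2:4][C@@H:7]1C#N` do at its reacting atoms, and how high is its barrier from one setting of the calculation to the next?

Answer: the ylide `[CH2-:3]/[N+:5](C)=[CH:7]\C#N` has N5 at its centre, with the formal positive charge and a methyl group. On one side of N5 stands C3, a methylene end that carries the formal negative charge. On the other side stands C7, joined to N5 by the drawn double bond, with one hydrogen and a cyano group on it. The alkene `[CH2:4]=[C:8](C)C#N` has two carbons joined by a double bond. C4 is a methylene end with two hydrogens, and C8 carries a methyl group and a cyano group. The ylide therefore offers a row of three atoms, C3, N5 and C7, and the two ends of that row, C3 and C7, are the atoms that meet the alkene.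

The product `C[N:5]1[CH2:3][C@:8](C)(C#N)[CH2:4][C@@H:7]1C#N` tells which end meets which: C7 is bonded to C4, and C3 is bonded to C8. Two bonds form, C7-C4 and C3-C8, in the same step, and C4-C8 and N5-C7 drop to single bonds. The product is a saturated ring of five atoms, N5, C3, C8, C4 and C7, with the methyl group on N5. C4 stands between the two carbons that bear cyano groups, C7 and C8, and C8 has four carbon neighbours. C7 and C8 are both drawn as stereocentres, and neither formal charge remains in the product. The saddle point of the step has the exo shape.

No structure was relaxed in a solvent: each number there rests on single points at the gas-phase geometries and is set against the gas phase; energies are electronic, at B3LYP-D3(BJ)/def2-SVP, the barrier counted from the complex of the two partners; 0.5 kcal/mol or less counts as about the same.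

For this step the calculation gives a barrier of 6.2 kcal/mol in the gas phase.

In acetonitrile the conductor-like model lowers the barrier by 0.7 kcal/mol and SMD lowers it by 0.6 kcal/mol.

In toluene the conductor-like model lowers the barrier by 0.3 kcal/mol and SMD leaves it unchanged to the tenth of a kcal/mol: both count as about the same as in the gas phase.

Between the two solvents in the conductor-like model the barrier differs by 0.4 kcal/mol, which counts as about the same.

By charge is meant the IAO charge.

The labelled atoms as drawn are C3, N5 and C7 of the ylide and C4 and C8 of the alkene: C7-C4 and C3-C8 are the new bonds, and the other bonds that change at them are C4-C8, N5-C7 and C3-N5, the last only in its computed order, as it is drawn single on both sides.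

The labelled atoms bear 0.15 e less charge, whatever its sign, at the transition state than at the reactant end of the path.

Of every 100 steps computed alike whose labelled atoms bear over 0.10 e less charge, signs aside, at the transition state, acetonitrile in the conductor-like model lowers the barrier in 31, leaves it about the same in 36 and raises it in 33: this step is one of the 31 with the lower barrier; in SMD acetonitrile lowers this step's barrier.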